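You asked: these two molecules can close a ring in two ways, so which way has the lower barrier, and how high is each?

Let us begin with what the drawings show. The first molecule is `[CH:4]#[N+:3][CH2-:6]`. C4 bears one hydrogen and is triple-bonded to N3, which has a positive formal charge. N3 is also joined to C6, a methylene end with a negative formal charge. The second molecule is `C[Si](C)(C)C[C:5]#[CH:8]`. Its triple bond lies between C5 and C8. C8 bears one hydrogen, and C5 bears a methylene group that leads to the trimethylsilyl group. The reacting ends are therefore C4 and C6 on one side and C5 and C8 on the other.

There are two ways to pair these ends. Path 1 is drawn as `[CH:4]#[N+:3][CH2-:6].C[Si](C)(C)C[C:5]#[CH:8]>>C[Si](C)(C)C[C:5]1=[CH:8][CH:4]=[N:3][CH2:6]1`. Here C4-C8 forms and C6-C5 forms, which gives `C[Si](C)(C)CC1=CC=NC1`. Path 2 is drawn as `[CH:4]#[N+:3][CH2-:6].C[Si](C)(C)C[C:5]#[CH:8]>>C[Si](C)(C)C[C:5]1=[CH:8][CH2:6][N:3]=[CH:4]1`. Here C4-C5 forms and C6-C8 forms, which gives `C[Si](C)(C)C[C:5]1=[CH:8][CH2:6][N:3]=[CH:4]1`. Each drawn product holds a five-membered ring. In each, C5 and C8 are joined by a double bond, and so are C4 and N3. The products differ in the neighbours of C5: it sits next to C6 in the product of path 1 and next to C4 in the product of path 2.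

What could one say from the structures alone? The forecaster reasoned that C6 would be the carbanion-like end of its molecule and C4 the electron-poor end, which is probably mistaken: despite the formal charges, C4 is usually taken as the nucleophilic end of this nitrile ylide. It reasoned that the arm on C5 would act as a mild donor and push electron density onto C5, but that is probably the wrong carbon, as such a donor pushes density mainly onto C8. On that premise, C8 should be the electron-poor and open end of the alkyne, though in fact it is probably the electron-rich end. The forecaster argued that path 2 would join C6 to C8 and set the silyl-bearing arm beside the slender C4. The forecaster judged that path 1 would force C6 toward the substituted C5. The forecaster expected that path 2 would have the lower barrier.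

Now the energies. Unless something else is named, an energy here is an electronic energy at ωB97M-V/def2-TZVP on geometries from B3LYP-D3(BJ)/def2-SVP in the gas phase and a barrier is counted from the separated molecules. The blind forecast that path 2 would have the lower barrier does not hold: the barrier in electronic energy above the separated molecules at ωB97M-V/def2-TZVP//B3LYP-D3(BJ)/def2-SVP in the gas phase on path 2, 10.2 kcal/mol, and that on path 1, 10.7 kcal/mol, are about the same.

Next come the saddle points themselves, starting with the two new bonds of path 1. C4-C8 at the transition state of path 1, 2.43 Å, and C6-C5, 2.45 Å, are about the same. How far have these bonds come? Bond orders are Wiberg bond orders in the IAO basis, at B3LYP-D3(BJ)/def2-SVP. C4-C8 stands at 20% of its change in bond order at the transition state of path 1, and C6-C5 stands at 21% of its change in bond order. C6-C5 and C4-C8 are about equally far along at the transition state of path 1.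

Turn now to path 2 and ask the same two questions. C6-C8 at the transition state of path 2, 2.42 Å, is shorter than C4-C5, 2.47 Å. On bond order, C4-C5 stands at 19% of its change in bond order at the transition state of path 2, and C6-C8 stands at 22% of its change in bond order.

Where do these saddle points lie along the way from the two molecules to the ring? The transition state is early in both paths.

Let us return to your question and set the two barriers side by side. The barrier in electronic energy above the separated molecules at ωB97M-V/def2-TZVP//B3LYP-D3(BJ)/def2-SVP in the gas phase of path 1 and that of path 2 lie 0.5 kcal/mol apart, which counts as about the same. Path 2 and path 1 lie too close to name a winner.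

What about the two drawn products? The reaction energy in electronic energy between the separate, relaxed molecules of the two sides at ωB97M-V/def2-TZVP//B3LYP-D3(BJ)/def2-SVP in the gas phase on path 2, -93.7 kcal/mol, and that on path 1, -94.4 kcal/mol, are about the same.

Last, here is a second pair of barrier values. The barrier in electronic energy above the separated molecules at B3LYP-D3(BJ)/def2-SVP in the gas phase on path 2, 7.8 kcal/mol, and that on path 1, 8.2 kcal/mol, are about the same.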